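`C[C:2]#[N+:9][N-:5][C:8](c1ccc([N+](=O)[O-])cc1)=[C:4](C)[CH3:1]`

Bonds to track, for my own later use: H1-C2 has to be made and H1-C1 has to be broken, in `C[C:2]#[N+:9][N-:5][C:8](c1ccc([N+](=O)[O-])cc1)=[C:4](C)[CH3:1]>>C/[CH:2]=[N:9]/[N:5]=[C:8](/c1ccc([N+](=O)[O-])cc1)[C:4](C)=[CH2:1]`.

As drawn, from left to right, this step is a [1,6] shift of hydrogen from a methyl group, cis to the dipole on the far carbon of the vinyl group, to the nitrile carbon of an N-vinyl nitrile imine, giving an azine. This shift is one of two rival steps of this nitrile imine, and this calculation does not show it to beat the other, ring closure to a 4H-pyrazole.

Left side first, the nitrile imine. C2 carries a methyl group and is drawn triple to N9, which bears a formal plus charge. N9 is joined to N5, which bears a formal minus charge. N5 is joined to C8, and C8 carries a para-nitrophenyl group and is drawn double to C4. C4 carries a methyl group and also C1, a second methyl carbon, which holds H1 and two further hydrogens. C2 has no hydrogen on this side.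

Right side now, the azine, an open chain with no formal charge on N9 or N5. H1 passes from C1 to C2, and C2 carries the former H1 and its methyl group. C1 keeps two hydrogens and is a methylene end on C4. C4 holds C1, its methyl group and C8. C8 holds N5, C4 and the para-nitrophenyl group.

The chain between C1 and C2 runs through C4, C8, N5 and N9, and its drawn bonds change as well. C1-C4 rises to a double bond. C4-C8 drops to a single bond. C8-N5 rises to a double bond. N9-C2 is drawn triple on the left and double on the right.

A reaction energy is the difference between the reactant and the product, each at its lowest located minimum; one set of geometries, optimised at B3LYP-D3(BJ)/def2-SVP, serves both levels; the energies are electronic, in the gas phase. This step's reaction energy is -23.1 kcal/mol at M06-2X/def2-TZVP and -26.8 kcal/mol at ωB97M-V/def2-TZVP: a shift of -3.7 kcal/mol. Within the class, over 99 counted steps, the shift has its median at -3.7 kcal/mol; -5.1 kcal/mol to -2.9 kcal/mol holds eight of ten; this step, one of those counted, lies inside that span. For a further step of this class, take 3.7 kcal/mol off its reaction energy at M06-2X/def2-TZVP to estimate the one at ωB97M-V/def2-TZVP, allowing 1.4 kcal/mol, as far as that span reaches from the median; the margin is on the shift between the two levels alone, not on how accurate either level is. On this step -23.1 kcal/mol less 3.7 kcal/mol gives -26.8 kcal/mol, which is the value computed at ωB97M-V/def2-TZVP to the tenth; taken over unchanged, the value at M06-2X/def2-TZVP would lie 3.7 kcal/mol from the one at ωB97M-V/def2-TZVP.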